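What has to be made and broken to get from these two molecules to their product, and how high is the barrier: `N#CC[N:5]=[N+:8]=[N-:3].c1cncc([C:9]#[CH:6])c1>>N#CC[n:5]1[n:8][n:3][cH:6][c:9]1-c1cccnc1`?

As drawn, from left to right, this step is a 1,3-dipolar cycloaddition of an azide to an alkyne.

Two new bonds have to be made, N5-C9 and N3-C6. Every pair of atoms bonded in the reactants is still bonded in the product, so nothing has to be broken outright.

Take the azide, `N#CC[N:5]=[N+:8]=[N-:3]`. It holds a chain of three nitrogens, N5, N8 and N3. N5 is the inner end of the chain: it carries a methylene group, and that methylene carries a cyano group. N8 stands in the middle, joined to both neighbours by double bonds as drawn, and bears the formal positive charge. N3 is the outer end, bonded to N8 alone, and bears the formal negative charge.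

The alkyne, `[CH:6]#[C:9]c1cccnc1`, has a carbon-carbon triple bond, C9-C6. C6 is the terminal carbon and carries one hydrogen. C9 is the inner carbon, joined directly to a ring carbon of a pyridine; one further carbon separates that ring carbon from the ring nitrogen.

The pairing as drawn puts the two substituted atoms next to each other: N5, with its methylene, bonds to C9, with its pyridine ring. N3, the bare end of the azide, bonds to C6, the carbon with the hydrogen.

The product, `N#CC[n:5]1[n:8][n:3][cH:6][c:9]1-c1cccnc1`, has a new five-membered ring of three nitrogens in a row and two carbons. C9-C6, a triple bond in the alkyne, is a ring bond there. On this ring N5 bears the methylene with its cyano group, C9 bears the pyridine ring, C6 bears its hydrogen, and N8 and N3 bear nothing beyond their ring bonds.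

Counted from the separated molecules; in this class two molecules meet at the saddle point; all at B3LYP-D3(BJ)/def2-SVP, geometries and harmonic frequencies too, as ideal gases at 298.15 K and 1 atm each.

Added here are the changes in zero-point energy and thermal enthalpy and the entropy term, which is minus the temperature times the change in entropy.

The barrier goes from 11.8 kcal/mol in electronic energy to 24.2 kcal/mol in free energy: by +12.4 kcal/mol.

By itself the entropy term is +12.2 kcal/mol: two molecules that moved freely are one unit at the saddle point, and that motion is now vibration.

132 reactions of the class are counted: their median correction is +12.4 kcal/mol, and four of five run from +11.5 kcal/mol to +14.1 kcal/mol; here it lies inside that range.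

A margin of 1.7 kcal/mol around the electronic barrier plus 12.4 kcal/mol took in at least four in five of these reactions: keep it for a further reaction.

Here: 11.8 kcal/mol plus 12.4 kcal/mol makes 24.2 kcal/mol, against 24.2 kcal/mol computed: 0.0 kcal/mol apart, inside the margin.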